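The bonds to be made in `CC(=O)O/[CH:8]=[CH:9]/[CH:7]=[CH2:5].C=C[CH:1]=[O:6]>>C=C[C@@H:1]1[CH2:5][CH:7]=[CH:9][C@@H:8](OC(C)=O)[O:6]1` are C5-C1 and C8-O6, and the drawn structures show no bond that breaks outright. As drawn, from left to right, this step is a hetero-Diels-Alder reaction of a diene with a heterodienophile. The diene is `[CH2:5]=[CH:7]/[CH:9]=[CH:8]/OC(C)=O`, a chain of four carbons in the sequence C8, C9, C7, C5, with double bonds at C9-C8 and C5-C7 and a single bond at C7-C9. Its end C5 is a plain methylene end. Its other end, C8, carries one hydrogen and the acetoxy group, attached through the ester oxygen. The heterodienophile is `C=C[CH:1]=[O:6]`, an aldehyde. Its carbonyl carbon C1 bears one hydrogen and a vinyl group, and its carbonyl oxygen O6 bears no further substituent. The reacting double bond of this partner is C1-O6, and the vinyl group stays as drawn, as does the acetoxy group. The methylene end C5 bonds to the carbonyl carbon C1 in the new bond C5-C1, and the substituted end C8 bonds to the carbonyl oxygen O6 in the new bond C8-O6. In the same step, C5-C7 drops to a single bond, C9-C8 drops to a single bond, and C1-O6 drops to a single bond. C7-C9 rises to a double bond. The transition state has the exo shape, and at it the reacting atoms form a ring of six atoms. The product `C=C[C@@H:1]1[CH2:5][CH:7]=[CH:9][C@@H:8](OC(C)=O)[O:6]1` contains a new six-membered ring of five carbons and one oxygen. In it C1 bears the vinyl group, and C8 bears both the ring oxygen O6 and the ester oxygen of the acetoxy group. C1 and C8 are stereocentres as drawn. Counted from the separated molecules: electronic energies, gas phase, geometries from B3LYP-D3(BJ)/def2-SVP throughout. At B3LYP/def2-SVP this step's barrier is 25.2 kcal/mol, at B3LYP-D3(BJ)/def2-SVP 16.5 kcal/mol: a move by -8.7 kcal/mol. For that change the class's median is -7.2 kcal/mol over 638 steps computed alike; eight of ten lie between -8.9 kcal/mol and -6.0 kcal/mol; this step lies inside that span. Add the class's median to a barrier at B3LYP/def2-SVP: in eight of ten or more of these steps the sum lay within 1.7 kcal/mol of the barrier at B3LYP-D3(BJ)/def2-SVP; on a next step of the class allow for as much. For this step the sum is 18.0 kcal/mol and the barrier at B3LYP-D3(BJ)/def2-SVP 16.5 kcal/mol: 1.5 kcal/mol apart, within the allowance.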